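I start with what is drawn. `CO[C:6]1=[CH:9][CH:2]=[CH:5]C1` is a five-membered ring with a methoxy group on C6. C6 is a reacting atom, and it carries no hydrogen. Its neighbour C9 bears one hydrogen. C5 bears one hydrogen too, and it stands next to the ring methylene. C6 stands next to that same methylene. The second molecule, `N#C/[CH:7]=[CH:3]\C#N`, has two carbons, C7 and C3, joined by a double bond. Each of them bears one cyano group, and the two cyano groups are cis as drawn.

Now the bonds. Two bonds form. C6-C7 forms at the methoxy carbon. C5-C3 forms at the other end of the ring's reacting stretch. C9-C2 rises to a double bond. C6-C9 drops to a single bond. C2-C5 drops to a single bond. C7-C3 drops to a single bond. I write the whole change as `CO[C:6]1=[CH:9][CH:2]=[CH:5]C1.N#C/[CH:7]=[CH:3]\C#N>>CO[C@:6]12C[C@H:5]([CH:2]=[CH:9]1)[C@@H:3](C#N)[C@H:7]2C#N`.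

Where is the fork? Both paths make these same bonds, and in both the reacting atoms form a ring of six atoms at the transition state. The paths go by two names. The exo path ends in `CO[C@@:6]12[CH:9]=[CH:2][C@@H:5](C1)[C@@H:3](C#N)[C@H:7]2C#N`. The endo path ends in `CO[C@@:6]12[CH:9]=[CH:2][C@@H:5](C1)[C@H:3](C#N)[C@@H:7]2C#N`. The two products differ in their configuration at C3 and C7.

What would one expect from the structures alone? The forecaster reasoned that the endo arrangement would place both nitrile carbons over the developing pi system. It argued that this should bring orbital stabilisation. The forecaster thought that the dipole of the cyano compound would align well with the methoxy-bearing ring. The forecaster judged that the one-carbon bridge would be an obstacle on the exo side. It reasoned that nitrile groups should give a smaller orbital effect than carbonyl groups. The forecaster expected that the endo transition state would lie below the exo one by a moderate margin.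

Now the energies: energies are given in electronic energy at ωB97M-V/def2-TZVP//B3LYP-D3(BJ)/def2-SVP in the gas phase, unless something else is named, and a barrier is counted from the separated molecules. On the direction, the blind forecast that the endo path would have the lower barrier holds: the barrier in electronic energy above the separated molecules at ωB97M-V/def2-TZVP//B3LYP-D3(BJ)/def2-SVP in the gas phase on the endo path, 7.9 kcal/mol, is lower than that on the exo path, 9.6 kcal/mol. As to the size, the blind forecast of 2.0 kcal/mol for the gap by which the endo path would lie below the other, both barriers taken in electronic energy above the separated molecules at ωB97M-V/def2-TZVP//B3LYP-D3(BJ)/def2-SVP in the gas phase, came out 0.3 kcal/mol too large, which counts as a hit.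

I commit to the barriers now. In the calculation, the barrier in electronic energy above the separated molecules at ωB97M-V/def2-TZVP//B3LYP-D3(BJ)/def2-SVP in the gas phase of the endo path lies 1.7 kcal/mol below that of the exo path. On that count, the endo path is favoured over the exo path, of the paths computed.

What sets the two transition states apart? I turn to the bonds. By bond order is meant the Wiberg bond order in the IAO basis, at B3LYP-D3(BJ)/def2-SVP. Where on the path do the two saddle points stand? The transition state is early in both paths. And how far have the new bonds come? The two paths are about the same in the mean share of their change in bond order that the two forming bonds have made, the share of its change in bond order that C6-C7 has made and the share of its change in bond order that C5-C3 has made, all at the transition state.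

I take the two new bonds one path at a time. At the exo transition state, C6-C7 is less advanced than C5-C3. Then the other path: at the endo transition state, C6-C7 is less advanced than C5-C3. Now the synchronicity. The synchronicity at the endo transition state, 0.77, is larger than that at the exo transition state, 0.68.

And the products? The reaction energy in electronic energy between the separate, relaxed molecules of the two sides at ωB97M-V/def2-TZVP//B3LYP-D3(BJ)/def2-SVP in the gas phase on the exo path, -28.2 kcal/mol, is higher than that on the endo path, -29.3 kcal/mol.

Last, I ask how far the gap hangs on the level. The barrier in electronic energy above the separated molecules at B3LYP-D3(BJ)/def2-SVP in the gas phase on the endo path, 3.4 kcal/mol, is lower than that on the exo path, 4.5 kcal/mol.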